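Take the dipole `C[N-:3][N+:9]#[C:2]C(F)(F)F` and read off what you see. A trifluoromethyl group sits on C2, a methyl group sits on N3, and N9 stands between them and carries no group. Now the two alkenes, `[CH2:1]=[CH:4]C` and `[CH2:1]=[CH:4]C(=O)OC`. Each has a bare methylene end, C1, and a substituted end, C4. The whole reaction, for the methyl member, is `C[N-:3][N+:9]#[C:2]C(F)(F)F.C[CH:4]=[CH2:1]>>C[N:3]1[N:9]=[C:2](C(F)(F)F)[CH2:1][C@@H:4]1C`. C2-C1 and N3-C4 are the two new bonds, and the product holds a ring of five atoms.

What differs between the two cases? Only the group on C4: methyl in one member, methoxycarbonyl in the other. C4 is an atom that takes on a new bond, so the change sits right on a reacting atom.

What would you guess from the structures alone? The forecaster thought the trifluoromethyl group would make the dipole electron-poor, and that an ester on the alkene would make a poor match for it. Even so, the forecaster reasoned that the conjugated ester should bring the barrier down, because it would stabilise radical character developing at C4. The forecaster expected the methoxycarbonyl member to have the lower barrier, and it guessed a figure for the gap.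

Barriers are counted from the separated molecules; unless something else is named they are given in electronic energy, in the gas phase, at ωB97M-V/def2-TZVP//B3LYP-D3(BJ)/def2-SVP. On the ordering of the two members: the blind forecast that the methoxycarbonyl member would have the lower barrier holds: the barrier in electronic energy above the separated molecules at ωB97M-V/def2-TZVP//B3LYP-D3(BJ)/def2-SVP in the gas phase for the methoxycarbonyl member, 2.6 kcal/mol, is lower than that for the methyl member, 6.5 kcal/mol. The blind forecast of 2.5 kcal/mol for the gap by which the methoxycarbonyl member would lie below the other, both barriers taken in electronic energy above the separated molecules at ωB97M-V/def2-TZVP//B3LYP-D3(BJ)/def2-SVP in the gas phase, came out 1.4 kcal/mol too small, which counts as a hit. In the calculation, the barrier in electronic energy above the separated molecules at ωB97M-V/def2-TZVP//B3LYP-D3(BJ)/def2-SVP in the gas phase of the methoxycarbonyl member lies 3.9 kcal/mol below that of the methyl member.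

Now look at each transition state. The bond orders are of Wiberg's kind, in the IAO basis and the charges are IAO charges, at B3LYP-D3(BJ)/def2-SVP. The transition state is early in both members.

The group sits on C4. The next bond to ask about is N3-C4. How long is it? N3-C4 at the transition state of the methyl member, 2.60 Å, is longer than that bond at the transition state of the methoxycarbonyl member, 2.54 Å. And at the other end of the dipole, what of C2-C1? C2-C1 at the transition state of the methyl member, 2.27 Å, is shorter than that bond at the transition state of the methoxycarbonyl member, 2.33 Å.

Where does the step end? The reaction energy in electronic energy between the separate, relaxed molecules of the two sides at ωB97M-V/def2-TZVP//B3LYP-D3(BJ)/def2-SVP in the gas phase for the methyl member, -75.7 kcal/mol, is lower than that for the methoxycarbonyl member, -72.2 kcal/mol.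

Back to the transition states, and to the four atoms that take on new bonds. Start with the carbon that carries the group: the charge on C4 at the transition state of the methoxycarbonyl member, -0.19 e, is more negative than that at the transition state of the methyl member, -0.09 e. On the dipole, the charge on N3 at the transition state of the methyl member, -0.19 e, is more negative than that at the transition state of the methoxycarbonyl member, -0.15 e, and the charge on C2 at the transition state of the methyl member, -0.08 e, and that at the transition state of the methoxycarbonyl member, -0.07 e, are about the same. That leaves the methylene end of the alkene, where the charge on C1 at the transition state of the methyl member, -0.30 e, is more negative than that at the transition state of the methoxycarbonyl member, -0.26 e.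

Does the charge on C1 go along with the barrier here?

In this pair the lower barrier in electronic energy above the separated molecules at ωB97M-V/def2-TZVP//B3LYP-D3(BJ)/def2-SVP in the gas phase goes with the less negative charge on C1 at the transition state.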